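`C[C:3](/[CH:4]=[N:8]/c1ccc(C(F)(F)F)cc1)=[N+:5]=[N-:7]`

A methyl group and a diazo unit sit on C3, with N5 bonded to C3 and N7 at the outer end of the unit; the third neighbour of C3 is the imine carbon C4, which bears one hydrogen, and the imine nitrogen N8 bears a benzene ring with a trifluoromethyl group para to N8: `C[C:3](/[CH:4]=[N:8]/c1ccc(C(F)(F)F)cc1)=[N+:5]=[N-:7]>>C[c:3]1[cH:4][n:8](-c2ccc(C(F)(F)F)cc2)[n:7][n:5]1`. The step drawn here, read from left to right, is a ring closure of an alpha-diazoimine to a 1,2,3-triazole.

The left side is an open chain running N7, N5, C3, C4, N8. It carries a formal plus charge on N5 and a formal minus charge on N7, and its imine double bond lies between C4 and N8. The right side is a molecule with no formal charges, built on a five-membered ring of two carbons and three nitrogens. The ring runs C3, C4, N8, N7, N5 and back to C3.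

One bond is new: N8-N7 forms, joining the imine nitrogen to the outer diazo nitrogen and closing the ring. No atom loses its link to a partner. The changes elsewhere are changes of bond type. With the ring drawn in alternating single and double bonds, C4-C3 rises to a double bond and N8-C4 drops to a single bond. The double bond drawn between C3 and the diazo unit on the left is a single ring bond on the right. N8 now has three partners: C4, N7 and the aryl group. N7 has two, both of them ring nitrogens.

Both levels are run on one set of geometries, from B3LYP-D3(BJ)/def2-SVP; by reaction energy is meant the difference between the minima at the two ends of the path; the comparison is of electronic energies in the gas phase. This step's reaction energy is -22.2 kcal/mol at M06-2X/def2-TZVP and -24.7 kcal/mol at ωB97M-V/def2-TZVP, a shift of -2.5 kcal/mol. Within the class, over 38 counted steps, the median shift is -2.5 kcal/mol and eight of ten fall between -2.6 kcal/mol and -2.3 kcal/mol; among those counted, this step lies inside that span. For a further step of this class, take 2.5 kcal/mol off its reaction energy at M06-2X/def2-TZVP to estimate the one at ωB97M-V/def2-TZVP; the margin is 0.2 kcal/mol, as far as that span reaches from the median; the margin is on the shift between the two levels alone, not on how accurate either level is. On this step -22.2 kcal/mol less 2.5 kcal/mol gives -24.7 kcal/mol, which is the value computed at ωB97M-V/def2-TZVP to the tenth.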